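Let us start with the bonds, and you can follow along on the labelled structure `C=C(N)[N:3]([OH:9])[NH:7]N`. Two bonds break: O9-H9 breaks on the hydroxyl group, and N7-H7 breaks on the neighbouring nitrogen. One bond forms: H9-H7 is the new bond, and it is the whole of the small product, `[H][H]`. What stays behind? The heavy-atom skeleton, now drawn as `C=C(N)[N:3]([O-:9])[N:7]=[NH2+]`, with a negative formal charge on O9 and a positive one on the terminal nitrogen, which is drawn doubly bonded to N7.

Now trace the reacting atoms with your finger: H9, O9, N3, N7, H7, and back to H9. How large is that ring at the saddle point? Five atoms. The two hydrogens sit on atoms that are separated by N3 alone, and they have to meet each other while both leave their partners.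

Before any energy appears, you need the convention. For everything that comes next, the level is B3LYP-D3(BJ)/def2-SVP in the gas phase and the energies are given in electronic energy, unless something else is named; a barrier is counted from the minimum at the reactant end of the path. The saddle point and the minima on both sides were optimised there, and every further level is a single point on those same structures.

Here are the questions to hold in your mind. How does the barrier of this hydrogen loss differ when the dispersion term is left out? What does each of the two triple-zeta levels do to it? And how high is the barrier itself in each case?

Take the dispersion term to begin with. For this saddle point, at B3LYP-D3(BJ)/def2-SVP, in electronic energy, the D3(BJ) dispersion term lowers the barrier, counted from the minimum at the reactant end of the path, by 1.5 kcal/mol.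

Next comes the change of level. What happens on going to the Minnesota level? The single points show that in electronic energy in the gas phase, the change from B3LYP-D3(BJ)/def2-SVP to M06-2X/def2-TZVP//B3LYP-D3(BJ)/def2-SVP raises the barrier, counted from the minimum at the reactant end of the path, by 11.1 kcal/mol.

And the range-separated level? There, in electronic energy in the gas phase, the change from B3LYP-D3(BJ)/def2-SVP to ωB97M-V/def2-TZVP//B3LYP-D3(BJ)/def2-SVP raises the barrier, counted from the minimum at the reactant end of the path, by 9.0 kcal/mol.

You now have the shifts, each with its direction. What are the barriers themselves, taken in the same order of levels? Write them side by side in your notes, each with its level beside it: keeping the structures of the saddle point and of the minima on both sides as B3LYP-D3(BJ)/def2-SVP gave them, the barrier in electronic energy above the minimum at the reactant end of the path in the gas phase is 46.8 kcal/mol at B3LYP-D3(BJ)/def2-SVP, 48.3 kcal/mol at B3LYP/def2-SVP, 57.9 kcal/mol at M06-2X/def2-TZVP and 55.8 kcal/mol at ωB97M-V/def2-TZVP.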